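`N#CC[N:9]=[N+:8]=[N-:6].CN(C)C(=O)[CH:4]=[C:1](C)C`

The question is which quantity goes along with the barrier when the group on C4 is varied across four members of one ring closure.

Five atoms make up the ring in which the bonds change: N9, N8 and N6 of `N#CCN=[N+]=[N-]`, the partner common to all four members, and C4 and C1 of the carbon-carbon double bond in the other partner. For the dimethylcarbamoyl member the whole reaction is drawn as `N#CC[N:9]=[N+:8]=[N-:6].CN(C)C(=O)[CH:4]=[C:1](C)C>>CN(C)C(=O)[C@H:4]1[N:9](CC#N)[N:8]=[N:6][C:1]1(C)C`. Two bonds form, N9-C4 and N6-C1. C4-C1 drops to a single bond, and N9-N8 drops to a single bond.

In all four members C1 bears two methyl groups and C4 bears one hydrogen and the group that varies, joined directly to a reacting atom. The atom that links this group to C4 divides the members into two sets. That atom is carbon in the dimethylcarbamoyl member `CC(C)=CC(=O)N(C)C`, the cyclopropyl member `CC(C)=CC1CC1` and the methoxymethyl member `COCC=C(C)C`: a carbonyl carbon bearing the dimethylamino nitrogen, a carbon of a three-membered ring, and a methylene carbon bearing a methoxy oxygen. It is oxygen in the ethoxy member `CCOC=C(C)C`.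

Open at this point are how high each barrier lies, how far the new bonds have come at the transition state, and which energy, length or charge moves from member to member along with the barrier.

For the energies, unless something else is named, an energy here is an electronic energy at ωB97M-V/def2-TZVP on geometries from B3LYP-D3(BJ)/def2-SVP in the gas phase and a barrier is counted from the separated molecules. Set side by side, the dimethylcarbamoyl and cyclopropyl members give this contrast: the barrier in electronic energy above the separated molecules at ωB97M-V/def2-TZVP//B3LYP-D3(BJ)/def2-SVP in the gas phase for the cyclopropyl member, 17.6 kcal/mol, is higher than that for the dimethylcarbamoyl member, 15.4 kcal/mol. The ethoxy and methoxymethyl members form the second pair: the barrier in electronic energy above the separated molecules at ωB97M-V/def2-TZVP//B3LYP-D3(BJ)/def2-SVP in the gas phase for the methoxymethyl member, 14.7 kcal/mol, is lower than that for the ethoxy member, 15.9 kcal/mol. Between them, the four members span a range of 2.9 kcal/mol between the lowest and the highest value of the barrier in electronic energy above the separated molecules at ωB97M-V/def2-TZVP//B3LYP-D3(BJ)/def2-SVP in the gas phase in the series.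

Does the energy of the whole reaction move with the barrier? In rising order of the reaction energy in electronic energy between the separate, relaxed molecules of the two sides at ωB97M-V/def2-TZVP//B3LYP-D3(BJ)/def2-SVP in the gas phase: the cyclopropyl member, -38.1 kcal/mol, and the methoxymethyl member, -38.0 kcal/mol, and the ethoxy member, -37.9 kcal/mol, about the same; the dimethylcarbamoyl member, -34.7 kcal/mol.

How far has each new bond come at the transition state? For this question, by bond order is meant the Wiberg bond order in the IAO basis, by charge the IAO charge, at B3LYP-D3(BJ)/def2-SVP. At C4, in rising order of the share of its change in bond order that N9-C4 has made at the transition state: the ethoxy member, 22%; the cyclopropyl member, 28%, and the methoxymethyl member, 30%, and the dimethylcarbamoyl member, 33%, about the same. Turning to the other new bond, N6-C1 has covered 45% of the way to its product bond order at the transition state of the ethoxy member; at the transition state of the ethoxy member, N9-C4 is less advanced than N6-C1. Where on the path does the saddle point lie? The transition state is early in all four members.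

What charge does C4, the atom bearing the varied group, carry at that point? In rising order of the charge on C4 at the transition state: the dimethylcarbamoyl member, -0.17 e; the methoxymethyl member, -0.10 e, and the cyclopropyl member, -0.09 e, about the same; the ethoxy member, 0.12 e.

How long is the forming bond to C4 at the transition state? In rising order of the length of N9-C4 at the transition state: the dimethylcarbamoyl member, 2.18 Å, and the methoxymethyl member, 2.21 Å, about the same; the cyclopropyl member, 2.25 Å; the ethoxy member, 2.36 Å.

Does this distance go along with the barrier?

Among the four members, in three of the four pairs that differ in both, the lower barrier in electronic energy above the separated molecules at ωB97M-V/def2-TZVP//B3LYP-D3(BJ)/def2-SVP in the gas phase goes with the shorter N9-C4 distance at the transition state, in the other one with the longer.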